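The bonds to make and break can be read from `COC[C:3](=[O:7])[CH2:2][B:5](C)C>>COC[C:3]([O:7][B:5](C)C)=[CH2:2]`: B5-O7 forms and B5-C2 breaks. The step drawn here, read from left to right, is a 1,3-shift of boron from carbon to oxygen in an alpha-boryl ketone. On the left stands a ketone. C3 carries the carbonyl oxygen O7, a methoxymethyl group and the methylene carbon C2, and C2 in turn holds B5. That boron atom bears two methyl groups besides C2, which gives it three carbons as neighbours and no oxygen. On the right stands a boron enolate. O7 links C3 to B5, and the boron has two methyl groups and that one oxygen around it. C3-O7 drops to a single bond, and C2-C3 rises to a double bond. C2 is now a terminal methylene carbon with two hydrogens, and C3 is an alkene carbon bearing O7 and the methoxymethyl group.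

The two levels differ in how the energy is computed, not in the structures: the geometries are those of B3LYP-D3(BJ)/def2-SVP; reaction energies are differences between the reactant and the product, each at its lowest located minimum; electronic energies in the gas phase are used throughout. At M06-2X/def2-TZVP this step's reaction energy is -20.1 kcal/mol; at ωB97M-V/def2-TZVP it is -17.4 kcal/mol; the shift is +2.7 kcal/mol. Among the 68 steps counted for this class, the median shift is +2.8 kcal/mol, with eight of ten between +2.5 kcal/mol and +3.6 kcal/mol; among those counted, this step lies inside that span. On a further step of the class, add 2.8 kcal/mol to the value at M06-2X/def2-TZVP, and the result estimates that step's reaction energy at ωB97M-V/def2-TZVP, give or take 0.8 kcal/mol, as far as that span reaches from the median; it is the shift's spread that the margin measures: how near either level comes to the true value is another matter. This step by the rule: -20.1 kcal/mol plus 2.8 kcal/mol comes to -17.3 kcal/mol, against -17.4 kcal/mol at ωB97M-V/def2-TZVP, 0.1 kcal/mol away, inside the margin.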